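A: The bonds to make and break stand in `CC(=O)OC[C:1]1([N+:10](C)(C)[O-:9])CC[CH2:7]1>>CC(=O)OC[C:1]1=[CH:7]CC1.C[N:10](C)[OH:9]`: H7-O9 forms, H7-C7 breaks and C1-N10 breaks.

B: That is one way out of the reactant. What is the other?

A: Another hydrogen can go, the one on the arm outside the ring, as `CC(=O)O[CH2:3][C:1]1([N+:10](C)(C)[O-:9])CCC1>>CC(=O)O[CH:3]=[C:1]1CCC1.C[N:10](C)[OH:9]` draws it with its own labels: H3-O9 forms, H3-C3 breaks and C1-N10 breaks.

B: Let me read the common ground off the drawing. What do both paths start from, and what do they share?

A: Both start from `CC(=O)OC[C:1]1([N+:10](C)(C)[O-:9])CC[CH2:7]1`. The ring has four carbons. C1 bears no hydrogen: its four bonds go to N10, to C3 and to two ring carbons. N10 has a formal positive charge, O9 a formal negative one, and two methyl groups complete the nitrogen. On both paths N10 leaves C1 and O9 takes up a hydrogen, and both give `CN(C)O`.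

B: And where do they part?

A: At the carbon that gives up its hydrogen. C7 is a ring carbon next to C1, and it carries only carbon neighbours. On path 2, C7-C1 rises to a double bond, inside the ring. That product is `CC(=O)OC[C:1]1=[CH:7]CC1`. C3 stands outside the ring, joined to C1, and it carries the oxygen of the ester group. On path 1, C3-C1 rises to a double bond, outside the ring. That product is `CC(=O)OC=C1CCC1`.

B: Three things stay open, then. What does each transition state look like, how high is each barrier, and what separates the two?

A: Start with the bonds. By bond order is meant the Wiberg bond order in the IAO basis, at B3LYP-D3(BJ)/def2-SVP. Take the hydrogen moving from C7 to O9: H7-O9 has covered 49% of the way to its product bond order at the transition state of path 2, and H7-C7 has covered 48% of the way to its product bond order.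

B: Does one of those two bonds run ahead?

A: At the transition state of path 2, H7-O9 and H7-C7 are about equally far along.

B: And the hydrogen moving from C3 to O9, next to the ester oxygen?

A: H3-O9 has covered 53% of the way to its product bond order at the transition state of path 1, and H3-C3 has covered 53% of the way to its product bond order. The bond to nitrogen belongs in the same view: at the transition state of path 1, H3-O9, H3-C3 and C1-N10 are about equally far along.

B: Where do the two saddle points stand along their paths?

A: The transition state is central in both paths.

B: Now the heights.

A: Here the level is ωB97M-V/def2-TZVP//B3LYP-D3(BJ)/def2-SVP in the gas phase, energies are told in electronic energy and a barrier is measured from the reactant at its lowest located minimum, save where something else is named. On that footing, the barrier in electronic energy above the reactant at its lowest located minimum at ωB97M-V/def2-TZVP//B3LYP-D3(BJ)/def2-SVP in the gas phase on path 2, 31.3 kcal/mol, and that on path 1, 31.2 kcal/mol, are about the same.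

B: What gap is that, exactly?

A: The barrier in electronic energy above the reactant at its lowest located minimum at ωB97M-V/def2-TZVP//B3LYP-D3(BJ)/def2-SVP in the gas phase of path 1 and that of path 2 lie 0.1 kcal/mol apart, which counts as about the same.

B: Which path does the calculation name, then?

A: Path 1 and path 2 lie too close to name a winner.

B: What separates the two transition states, bond by bond?

A: The two paths are about the same in the mean share of their change in bond order that the three forming and breaking bonds have made, the share of its change in bond order that C1-N10 has made and the synchronicity, all at the transition state.

B: The two alkene products differ in where the double bond stands. What do the two sides of each reaction give?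

A: The reaction energy in electronic energy between the separate, relaxed molecules of the two sides at ωB97M-V/def2-TZVP//B3LYP-D3(BJ)/def2-SVP in the gas phase on path 2, 12.3 kcal/mol, is higher than that on path 1, 10.0 kcal/mol.

B: And does the gap in the barriers hang on the level of theory?

A: The barrier in electronic energy above the reactant at its lowest located minimum at B3LYP-D3(BJ)/def2-SVP in the gas phase on path 2, 21.4 kcal/mol, is lower than that on path 1, 23.6 kcal/mol.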